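Look at what sits on the reacting atoms in `C[C:4]([CH3:2])=[CH:7][CH-:6][N+:8]#[C:1]C1OCCO1>>C[C:4](=[CH2:2])/[CH:7]=[CH:6]\[N:8]=[CH:1]\C1OCCO1`. C1 bears a five-membered ring with two oxygens, attached through the ring carbon that lies between those oxygens, and a triple bond joins C1 to N8. C2 is a methyl carbon on C4, and C4 carries another methyl group as well. The step drawn here, read from left to right, is a [1,6] shift of hydrogen from a methyl group, cis to the dipole on the far carbon of the vinyl group, to the nitrile carbon of a C-vinyl nitrile ylide, giving a 2-azatriene. Where do you find the formal charges in the reactant? You find the plus on N8 and the minus on C6, which bears one hydrogen and is bonded to C7, while C7 is joined to C4 by a double bond. Which bonds must change? H2-C2 breaks and H2-C1 forms. C2-C4 rises to a double bond, C7-C6 rises to a double bond, and C4-C7 drops to a single bond. What is new in the product? You now have a neutral molecule with a methylene end at C2, a double bond from C1 to N8, and the former H2 on C1. Geometries from B3LYP-D3(BJ)/def2-SVP; on them electronic energies in the gas phase, barriers from the reactant at its lowest located minimum. From B3LYP/def2-SVP to B3LYP-D3(BJ)/def2-SVP this step's barrier goes from 18.8 kcal/mol to 13.6 kcal/mol: by -5.2 kcal/mol. That move has a median of -1.9 kcal/mol in its class (166 steps computed alike) and runs from -3.2 kcal/mol to -0.7 kcal/mol in eight of ten: this step lies under the lower end of that span. For a next step of this class computed alike, add the class's median to its barrier at B3LYP/def2-SVP and allow 1.3 kcal/mol either way for the barrier at B3LYP-D3(BJ)/def2-SVP: in the class itself that held for eight of ten or more of the steps. With no median added, this step's two barriers, 18.8 kcal/mol and 13.6 kcal/mol, are 5.2 kcal/mol apart; the median puts the sum at 16.9 kcal/mol, a distance of 3.3 kcal/mol: outside the allowance. This step is one of the 166 steps counted.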